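At the reactant end of the path stand the diazo compound `Clc1ccc([CH:5]=[N+:8]=[N-:7])cc1` and the alkyne `c1cc([C:6]#[CH:9])co1`. The step as drawn is `Clc1ccc([CH:5]=[N+:8]=[N-:7])cc1.c1cc([C:6]#[CH:9])co1>>Clc1ccc([C@H:5]2[N:8]=[N:7][CH:9]=[C:6]2c2ccoc2)cc1`. As drawn, from left to right, this step is a 1,3-dipolar cycloaddition of a diazo compound to an alkyne.

In the diazo compound, C5 carries one hydrogen and a para-chlorophenyl ring and is joined to N8, the central atom of the chain C5, N8, N7. N8 bears the formal positive charge, and the terminal atom N7 bears the formal negative charge. In the alkyne, C6 carries the furan ring, C9 carries the one hydrogen, and a triple bond joins these two carbons.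

The product holds a five-membered ring. Around it run C5, N8, N7, C9 and C6. The diazo chain brings three of these atoms, C5, N8 and N7, and the alkyne brings the other two, C6 and C9. Two bonds form, C5-C6 and N7-C9: the carbon with the aryl ring binds the carbon with the furan ring, and the terminal nitrogen binds the terminal carbon. In the drawing, C5-N8 drops to a single bond. C6-C9, triple in the alkyne, stands double in the ring, and N7-N8 is drawn double on both sides. The chlorine atom and the oxygen of the furan ring are drawn alike on both sides.

For what comes next, here the level is B3LYP-D3(BJ)/def2-SVP in the gas phase, energies are told in electronic energy and a barrier is measured from the complex of the two partners, save where something else is named. The bond orders are of Wiberg's kind, in the IAO basis.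

Where on the way from these partners to the ring does the transition state lie? The transition state is reached at 33% of the stretch of the path in which the bonds change. The bonds to watch there are C5-C6 and N7-C9: at 33% of the stretch of the path in which the bonds change, the electronic energy at B3LYP-D3(BJ)/def2-SVP in the gas phase is 21.5 kcal/mol above the complex of the two partners, with C5-C6 at 2.29 Å (bond order 0.27), N7-C9 at 2.18 Å (0.32). For this saddle point the calculation finds a 21.5 kcal/mol barrier at B3LYP-D3(BJ)/def2-SVP in the gas phase, in electronic energy, above the complex of the two partners. Beside it stands a 22.9 kcal/mol barrier at ωB97M-V/def2-TZVP//B3LYP-D3(BJ)/def2-SVP in the gas phase, in electronic energy, above the complex of the two partners.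

How far have C5-C6 and N7-C9 come at that saddle point? At the transition state the two forming bonds stand, on average, at 28% of their change in bond order; under 40% counts as early and over 60% as late, so it is early; the per cent of the stretch measures something else, the place on the way. N7-C9 and C5-C6 are about equally far along at the transition state.

Do C5-C6 and N7-C9 change in step along the path, or one after the other? Along the path C5-C6 and N7-C9 change together. In numbers, C5-C6 has made half of its change by 50% of the stretch of the path in which the bonds change, and N7-C9 has made half of its change by 50% of that stretch. The path runs in one stage.

Then C5-C6 and N7-C9 are the bonds to look at once more: at 98% of the stretch of the path in which the bonds change, the electronic energy at B3LYP-D3(BJ)/def2-SVP in the gas phase is 30.5 kcal/mol below the complex of the two partners, with C5-C6 at 1.56 Å (bond order 0.94), N7-C9 at 1.49 Å (1.05). At 98% of that stretch the path is not yet at its end: the energy there lies 11.2 kcal/mol above the minimum at the product end of the path. The calculation gives a -41.7 kcal/mol reaction energy at B3LYP-D3(BJ)/def2-SVP in the gas phase, in electronic energy, between the minima at the two ends of the path.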